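Ring first: the bonds change in a ring of six reacting atoms at the saddle point of `Cl[C:3]([CH:8]=[CH2:5])=[CH2:6].C/[N:1]=[CH:2]/c1ccncc1>>C[N:1]1[CH2:5][CH:8]=[C:3](Cl)[CH2:6][C@@H:2]1c1ccncc1`. Going round that ring at the saddle point: C6, C3, C8, C5, N1, C2, and back to C6.

As drawn, from left to right, this step is a hetero-Diels-Alder reaction of a diene with a heterodienophile.

Reading the structures: the diene `[CH2:5]=[CH:8][C:3](=[CH2:6])Cl` carries chlorine on C3, and its two termini are C6 and C5. The heterodienophile `C/[N:1]=[CH:2]/c1ccncc1` has its double bond between C2 and N1, with a methyl group on N1 and a pyridine ring on C2. C6-C2 forms and C5-N1 forms, two bonds in all. C6-C3 drops to a single bond, C8-C5 drops to a single bond, and C2-N1 drops to a single bond, while C3-C8 rises to a double bond. The product `C[N:1]1[CH2:5][CH:8]=[C:3](Cl)[CH2:6][C@@H:2]1c1ccncc1` is a six-membered ring holding N1, with chlorine on the double bond at C3 and the pyridine ring on C2.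

The saddle point is endo. It and the minima on both sides were optimised at B3LYP-D3(BJ)/def2-SVP, and every other level in these notes is a single point on those geometries.

Open questions for later me: what does leaving the geometry's own level do to the barrier of this saddle point? Which way does each shift go, and by how much? What do the barriers and the reaction energies come to at each level?

Convention for the energies in these notes: unless the sentence names something else, read every energy as electronic energy at B3LYP-D3(BJ)/def2-SVP in the gas phase and every barrier as measured from the separated molecules.

Shifts before barriers. Take first the level that keeps the basis set of the geometry's own level. In electronic energy in the gas phase, the change from B3LYP-D3(BJ)/def2-SVP to B3LYP/def2-SVP//B3LYP-D3(BJ)/def2-SVP raises the barrier, counted from the separated molecules, by 13.4 kcal/mol. The remaining level changes the basis set as well. In electronic energy in the gas phase, the change from B3LYP-D3(BJ)/def2-SVP to B3LYP/6-31G(d)//B3LYP-D3(BJ)/def2-SVP raises the barrier, counted from the separated molecules, by 14.5 kcal/mol.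

Now the barriers themselves, in the same order, starting from the level of the optimisation. The calculation gives a 15.9 kcal/mol barrier in electronic energy above the separated molecules at B3LYP-D3(BJ)/def2-SVP in the gas phase. The single point that keeps the basis set comes out with a 29.3 kcal/mol barrier in electronic energy above the separated molecules at B3LYP/def2-SVP//B3LYP-D3(BJ)/def2-SVP in the gas phase. The single point with the other basis set has a 30.4 kcal/mol barrier in electronic energy above the separated molecules at B3LYP/6-31G(d)//B3LYP-D3(BJ)/def2-SVP in the gas phase.

Last, the two ends of the step, in the same order again. The optimisation level carries a reaction energy that comes to -32.2 kcal/mol in electronic energy between the separate, relaxed molecules of the two sides at B3LYP-D3(BJ)/def2-SVP in the gas phase. The single points that keep the basis set come with a reaction energy that comes to -21.2 kcal/mol in electronic energy between the separate, relaxed molecules of the two sides at B3LYP/def2-SVP//B3LYP-D3(BJ)/def2-SVP in the gas phase. The single points with the other basis set come with a reaction energy that comes to -20.6 kcal/mol in electronic energy between the separate, relaxed molecules of the two sides at B3LYP/6-31G(d)//B3LYP-D3(BJ)/def2-SVP in the gas phase.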